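Let's begin with the ring of five atoms in which the bonds change at the transition state of this reaction: `N#CC[N:5]=[N+:6]=[N-:7].CO[C:2](C)=[CH2:3]>>CO[C@:2]1(C)[N:5](CC#N)[N:6]=[N:7][CH2:3]1`. Which five are they? N5, N6 and N7 come from the azide, C2 and C3 come from the alkene, and you close the ring through N5-C2 and N7-C3.

Now take each partner in turn. In the azide, `N#CC[N:5]=[N+:6]=[N-:7]`, N5 carries the cyanomethyl group, N6 in the middle bears a formal positive charge and the terminal N7 bears a formal negative charge. In the enol ether, `[CH2:3]=[C:2](C)OC`, C2 carries a methoxy group and a methyl group, C3 is the methylene end, and C2-C3 is the double bond.

Which end of the azide meets which carbon? As drawn, N5 meets C2, the carbon with the two groups, and N7 meets C3, the methylene end. What happens to the bonds? Two bonds form in the same step, N5-C2 and N7-C3. C2-C3 drops to a single bond, and N5-N6 drops to a single bond.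

What do you get? The product, `CO[C@@:2]1(C)[CH2:3][N:7]=[N:6][N:5]1CC#N`, has a five-membered ring of C2, N5, N6, N7 and C3. The one double bond drawn in that ring is N6-N7, and the formal charges of the azide are gone. And the substituents? The methoxy and methyl groups stand on C2 on both sides of the arrow, and the cyanomethyl group stands on N5. C2 now holds four different groups: methoxy, methyl, N5 and C3.

So how high is the barrier on the way to this ring?

No structure was relaxed in a solvent: each number there rests on single points at the gas-phase geometries and is set against the gas phase; energies are electronic, at B3LYP-D3(BJ)/def2-SVP, the barrier counted from the complex of the two partners; 0.5 kcal/mol or less counts as about the same.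

The calculation gives this step a barrier of 19.9 kcal/mol in the gas phase.

In acetonitrile the conductor-like model lowers the barrier by 0.9 kcal/mol and SMD lowers it by 2.2 kcal/mol.

In toluene the conductor-like model lowers the barrier by 0.4 kcal/mol and SMD lowers it by 2.0 kcal/mol: the first counts as about the same as in the gas phase.

In the conductor-like model the barrier comes out about the same in acetonitrile and in toluene: 0.5 kcal/mol apart.

Charges are IAO charges.

The labelled atoms are N5, N6 and N7 of the azide and C2 and C3 of the alkene: N5-C2 and N7-C3 form, and N5-N6 and C2-C3 drop to single bonds.

Signs aside, the labelled atoms bear 0.18 e less charge at the transition state than at the reactant end of the path.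

Of every 100 steps computed alike whose labelled atoms bear over 0.10 e less charge, signs aside, at the transition state, acetonitrile in the conductor-like model lowers the barrier in 31, leaves it about the same in 36 and raises it in 33: this step is one of the 31 with the lower barrier; in SMD acetonitrile lowers this step's barrier.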